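`[CH:7]#[N+:8][NH-:4].C[C:3]#[C:1]c1ccoc1`

The ring in which the bonds change holds five atoms: C7, N8 and N4 from one molecule, C3 and C1 from the other. The reaction as drawn is `[CH:7]#[N+:8][NH-:4].C[C:3]#[C:1]c1ccoc1>>C[c:3]1[cH:7][n:8][nH:4][c:1]1-c1ccoc1`. On one side, C7 carries a hydrogen and a triple bond to N8, N8 bears the formal positive charge, and N4 bears the formal negative charge and a hydrogen. On the other side, C3 and C1 are the two ends of a triple bond; C3 carries the methyl group and C1 the furan ring. Two bonds form, C7-C3 and N4-C1, and the product holds a new five-membered ring with the methyl group and the furan ring on neighbouring carbons. The step drawn here, read from left to right, is a 1,3-dipolar cycloaddition of a nitrile imine to an alkyne.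

How high is the saddle point of this step, and which of the numbers that can be quoted for it is meant by the barrier?

To fix the terms, here the level is ωB97M-V/def2-TZVP//B3LYP-D3(BJ)/def2-SVP in the gas phase, energies are told in electronic energy and a barrier is measured from the separated molecules, save where something else is named. The calculation finds a barrier of 11.6 kcal/mol at ωB97M-V/def2-TZVP//B3LYP-D3(BJ)/def2-SVP in the gas phase, in electronic energy, above the separated molecules.

What does the zero-point energy do to that number? With it, the step shows a barrier of 12.8 kcal/mol at ωB97M-V/def2-TZVP//B3LYP-D3(BJ)/def2-SVP in the gas phase, in electronic energy with zero-point energy, above the separated molecules. At B3LYP-D3(BJ)/def2-SVP in the gas phase, electronic energy with zero-point energy in place of electronic energy raises the barrier, counted from the separated molecules, by 1.2 kcal/mol.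

Where does the saddle point stand on the enthalpy scale? That scale carries a barrier of 12.1 kcal/mol at ωB97M-V/def2-TZVP//B3LYP-D3(BJ)/def2-SVP in the gas phase, in enthalpy, above the separated molecules. At B3LYP-D3(BJ)/def2-SVP in the gas phase, enthalpy in place of electronic energy moves the barrier, counted from the separated molecules, by 0.5 kcal/mol: the two values count as about the same.

And once free energy takes the place of enthalpy? In its harmonic form, the step comes to a barrier of 25.1 kcal/mol at ωB97M-V/def2-TZVP//B3LYP-D3(BJ)/def2-SVP in the gas phase, in free energy (harmonic, 1 atm), above the separated molecules. At B3LYP-D3(BJ)/def2-SVP in the gas phase, free energy (harmonic, 1 atm) in place of electronic energy raises the barrier, counted from the separated molecules, by 13.5 kcal/mol.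

Do the low modes change that? Their separate treatment leaves a barrier of 24.9 kcal/mol at ωB97M-V/def2-TZVP//B3LYP-D3(BJ)/def2-SVP in the gas phase, in free energy (low modes after Grimme, 1 atm), above the separated molecules.

Which standard state lies behind these free energies? The standard state of a free energy names the reference condition of the species: a fixed pressure for a gas, a fixed concentration for a dissolved molecule. With the reference at a concentration, the harmonic form comes to a barrier of 23.2 kcal/mol at ωB97M-V/def2-TZVP//B3LYP-D3(BJ)/def2-SVP in the gas phase, in free energy (harmonic, 1 M), above the separated molecules. The form with the separate treatment of the low modes comes to a barrier of 23.0 kcal/mol at ωB97M-V/def2-TZVP//B3LYP-D3(BJ)/def2-SVP in the gas phase, in free energy (low modes after Grimme, 1 M), above the separated molecules.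

Where does the step lead once the ring is closed? The step has a reaction energy of -103.7 kcal/mol at ωB97M-V/def2-TZVP//B3LYP-D3(BJ)/def2-SVP in the gas phase, in electronic energy, between the minima at the two ends of the path. It also has a reaction energy of -99.8 kcal/mol at B3LYP-D3(BJ)/def2-SVP in the gas phase, in electronic energy, between the minima at the two ends of the path.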